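`CS[C:9]1=[CH:5][C@:4]2(Cl)[C:3](=O)[O:7][C@H:6]1[CH:11]=[CH:2]2`

The bonds to follow are C4-C3 and C6-O7 in `CS[C:9]1=[CH:5][C@:4]2(Cl)[C:3](=O)[O:7][C@H:6]1[CH:11]=[CH:2]2>>O=[C:3]=[O:7].CS[c:9]1[cH:6][cH:11][cH:2][c:4](Cl)[cH:5]1`: these two bonds have to break, and the drawing marks none as new. The step drawn here, read from left to right, is a retro-Diels-Alder loss of carbon dioxide from the bicyclic adduct of a 2-pyrone and an alkyne.

In the reactant, C3 carries a carbonyl oxygen and is joined to C4 on one side and to O7 on the other, and O7 is joined to C6, so a two-atom bridge spans the six-membered carbocycle C4, C5, C9, C6, C11, C2 from C4 to C6. C4 bears the chlorine and C9 the methylsulfanyl group. When the bridge leaves, C3 and O7 go off as `O=[C:3]=[O:7]`, and O7-C3 rises to a double bond. The six carbons stay in their ring, which is the ring of `CS[c:9]1[cH:6][cH:11][cH:2][c:4](Cl)[cH:5]1`; chlorine and sulfur stand on it at C4 and C9, with C5 between them.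

What does it cost to reach the saddle point on the way to these products? And does that figure stay put when zero-point energy, enthalpy or free energy replaces the bare electronic energy, or when the same geometries are taken to other levels?

Throughout, energies are given in electronic energy at ωB97M-V/def2-TZVP//B3LYP-D3(BJ)/def2-SVP in the gas phase, unless something else is named, and a barrier is counted from the reactant at its lowest located minimum. The calculation finds a barrier in electronic energy above the reactant at its lowest located minimum at ωB97M-V/def2-TZVP//B3LYP-D3(BJ)/def2-SVP in the gas phase that comes to 21.1 kcal/mol.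

Zero-point energy is the first term to enter, and the same saddle point then carries a barrier in electronic energy with zero-point energy above the reactant at its lowest located minimum at ωB97M-V/def2-TZVP//B3LYP-D3(BJ)/def2-SVP in the gas phase that comes to 19.4 kcal/mol. The enthalpy of activation is the enthalpy of the saddle point minus that of the reactant, with the vibrational, rotational and translational heat content of each counted beside its electronic energy. For this step it appears as a barrier in enthalpy above the reactant at its lowest located minimum at ωB97M-V/def2-TZVP//B3LYP-D3(BJ)/def2-SVP in the gas phase that comes to 19.6 kcal/mol. Free energy comes next, with a barrier in free energy (harmonic, 1 atm) above the reactant at its lowest located minimum at ωB97M-V/def2-TZVP//B3LYP-D3(BJ)/def2-SVP in the gas phase that comes to 19.2 kcal/mol. The treatment of the low modes is a further choice, and it gives a barrier in free energy (low modes after Grimme, 1 atm) above the reactant at its lowest located minimum at ωB97M-V/def2-TZVP//B3LYP-D3(BJ)/def2-SVP in the gas phase that comes to 19.2 kcal/mol. The standard state is the remaining choice, which for the harmonic treatment gives a barrier in free energy (harmonic, 1 M) above the reactant at its lowest located minimum at ωB97M-V/def2-TZVP//B3LYP-D3(BJ)/def2-SVP in the gas phase that comes to 19.2 kcal/mol. Taking both choices at once, the step has a barrier in free energy (low modes after Grimme, 1 M) above the reactant at its lowest located minimum at ωB97M-V/def2-TZVP//B3LYP-D3(BJ)/def2-SVP in the gas phase that comes to 19.2 kcal/mol.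

Side by side, on the geometries optimised at B3LYP-D3(BJ)/def2-SVP, the saddle point's and those of the minima on both sides, the barrier in electronic energy above the reactant at its lowest located minimum in the gas phase comes to 16.1 kcal/mol at B3LYP-D3(BJ)/def2-SVP, 20.9 kcal/mol at M06-2X/6-311+G(d,p), 21.3 kcal/mol at ωB97X-D/def2-SVP, 19.8 kcal/mol at ωB97X-D/def2-TZVP and 21.1 kcal/mol at ωB97M-V/def2-TZVP. Set against the geometry's own level, in electronic energy in the gas phase, the change from B3LYP-D3(BJ)/def2-SVP to M06-2X/6-311+G(d,p)//B3LYP-D3(BJ)/def2-SVP raises the barrier, counted from the reactant at its lowest located minimum, by 4.8 kcal/mol. A second comparison of this sort concerns another functional: in electronic energy in the gas phase, the change from B3LYP-D3(BJ)/def2-SVP to ωB97X-D/def2-SVP//B3LYP-D3(BJ)/def2-SVP raises the barrier, counted from the reactant at its lowest located minimum, by 5.2 kcal/mol. With that functional and the other basis set, in electronic energy in the gas phase, the change from B3LYP-D3(BJ)/def2-SVP to ωB97X-D/def2-TZVP//B3LYP-D3(BJ)/def2-SVP raises the barrier, counted from the reactant at its lowest located minimum, by 3.7 kcal/mol.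

Where does the step lead, once both bonds are gone? The path shows a -56.0 kcal/mol reaction energy in electronic energy between the minima at the two ends of the path at B3LYP-D3(BJ)/def2-SVP in the gas phase. The calculation also has a -49.6 kcal/mol reaction energy in electronic energy between the minima at the two ends of the path at ωB97M-V/def2-TZVP//B3LYP-D3(BJ)/def2-SVP in the gas phase.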